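In the reaction `C[SiH:3](C)[CH2:6]/[CH:1]=[CH:7]/c1cccc(Cl)c1>>C[SiH:3](C)[C@@H:7](c1cccc(Cl)c1)[CH:1]=[CH2:6]`, two methyl groups and one hydrogen sit on the silicon atom Si3, whose fourth bond runs to the methylene carbon C6. Next to C6 stands C1, a carbon with one hydrogen, and C1 is double-bonded to C7. C7 bears one hydrogen and a phenyl ring with a chlorine atom meta to the point of attachment. The reactant is a dimethylsilane with a chain of three carbons on silicon, attached through its methylene end and ending in the aryl group. Silicon moves from one end of this chain to the other: Si3-C6 breaks, and Si3-C7 forms. In the same step, C1-C7 drops to a single bond and C6-C1 rises to a double bond. The product has a terminal vinyl group made up of C1 and C6, with C6 as a methylene end carrying no silicon. C7 now bears Si3, C1, the aryl ring and one hydrogen; these four substituents differ, so C7 is a stereocentre, and the product is drawn as one enantiomer.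

The numbers of 33 reactions of our own computing, each, as drawn, a 1,3-silyl shift of an allylsilane, stand together on a card (a summary in numbers, counted over reactions of one class) of this reaction's class; these reactions all start from an (E)- or (Z)-3-substituted allylsilane with three hydrogens on silicon, an (E)-3-substituted allyldimethylsilane, or an (E)-crotylsilane with two hydrogens and an aryl or tert-butyl group on silicon. All energies here are electronic, at ωB97M-V/def2-TZVP//B3LYP-D3(BJ)/def2-SVP in the gas phase, and a barrier is measured from the minimum at the reactant end of the path. The card's barriers: median 47.1 kcal/mol; eight in ten from 45.4 kcal/mol to 49.9 kcal/mol. For a member left out, the estimate by the others' median lies 1.8 kcal/mol from its calculated barrier on the mean; it comes within two kcal/mol for 76% of the members. For this reaction, left out of the count, the card says 47.1 kcal/mol. Calculated, this reaction's barrier is 47.1 kcal/mol. Held against the range that eight in ten of the card's barriers fill, this barrier lies inside it. The estimate came out exactly right, to the tenth; the card's mean error is 1.8 kcal/mol. At the saddle point, the card has Si3-C7 between 2.29 Å and 2.40 Å in eight of ten reactions and estimates 2.36 Å; calculated: 2.39 Å; the card has Si3-C6 between 2.33 Å and 2.49 Å in eight of ten reactions and estimates 2.37 Å; calculated: 2.49 Å.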